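`CS[C@]1(C)C[C@H:4]2[N:6]=[N:9][C@@H:5]1[CH:8]=[N:1]2>>CS[C@]1(C)C[CH:4]=[N:1][CH:8]=[CH:5]1.[N:9]#[N:6]`

`CC1(C)C[C@H:4]2[N:6]=[N:9][C@@H:5]1[CH:8]=[N:1]2>>CC1(C)C[CH:4]=[N:1][CH:8]=[CH:5]1.[N:9]#[N:6]`

As drawn, from left to right, either reaction is a retro-Diels-Alder loss of dinitrogen from the bridged adduct of an azine and an alkene or allene.

The single change between the two structures stands on one ring carbon: the methylthio member bears a methylthio group and a methyl group there, the methyl member two methyl groups. Each reactant is a bicycle built of six-membered rings, with C4 and C5 as bridgeheads. Three bridges of two atoms each join these bridgeheads: N6 and N9, linked by a double bond; C8 and N1, also linked by a double bond; and a saturated bridge made of the substituted carbon and a methylene carbon. N9 and C8 are bonded to C5, and N6 and N1 to C4. The substituted carbon is bonded directly to C5 and reaches C4 through the methylene carbon. The changed group therefore stands next to C5, an atom that loses a bond, and lies outside the set of reacting atoms. In both members, C5-N9 and N6-C4 break. C5-C8 rises to a double bond, as does C4-N1, and N1-C8 drops to a single bond. N9-N6 becomes a triple bond. The products are dinitrogen and a single six-membered ring containing N1, in which the substituted carbon keeps its two groups.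

Gaps of 1.0 kcal/mol or less are left uncalled; the two barriers have the same kind of zero: the reactant at its lowest located minimum; the energies in both media rest on the geometries optimised in the gas phase; all barriers here are electronic energies from one level, B3LYP-D3(BJ)/def2-SVP.

The barriers in the gas phase are 7.0 kcal/mol for the methylthio member and 8.2 kcal/mol for the methyl member, a gap of 1.2 kcal/mol with the methylthio member as the lower.

For the methylthio member the barrier in a conductor-like polarizable continuum model of toluene is 8.2 kcal/mol, for the methyl member it is 9.3 kcal/mol; between the two lies a gap of 1.1 kcal/mol, the methylthio member being the lower.

With the change of medium the methylthio member's barrier moves by +1.2 kcal/mol and the methyl member's by +1.1 kcal/mol: the gap (the methyl member's barrier less the methylthio member's) goes from +1.2 kcal/mol to +1.1 kcal/mol and so moves by 0.1 kcal/mol.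

Taking the counted pairs of the class together, 416 pairs of 385 reactions, by size, the median move is 1.0 kcal/mol for a barrier and 0.1 kcal/mol for a gap, and eight gaps of ten move by 0.2 kcal/mol or less; of the 71 pairs whose gap is called in the gas phase, the order in the conductor-like model of toluene is the same in 58, the reverse in none and too close to call in 13; this pair is among those counted.

As for a further pair of this class, what the gap is in the gas phase serves as the estimate in the conductor-like model of toluene, and eight of ten stay within 0.2 kcal/mol of that; the barriers themselves move at least twice as far: 1.0 kcal/mol in the median against 0.1 kcal/mol; how true the continuum model is lies outside these numbers.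

Here the gap moves by 0.1 kcal/mol, which is within the allowance of 0.2 kcal/mol; the pair's order holds: the methylthio member has the lower barrier in the gas phase and in the conductor-like model of toluene.

How often such an estimate holds was counted on some computed cases of the class; for further cases it may hold less often.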